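A: The forecaster had the drawn structures and the bonds that change, and no number from the calculation. The reaction as drawn is `CC(C)c1cccc([C:5]2=[CH:8][C:9](=[O:6])[C:4](=[O:2])[O:1]2)c1>>CC(C)c1cccc([C:5]([CH:8]=[C:9]=[O:6])=[O:1])c1.[C-:4]#[O+:2]`.

B: What stands in the ring?

A: Five atoms: O1, C5, C8, C9 and C4. C4 carries O2, C9 carries O6, and C5 carries the aryl ring with its isopropyl group. O1-C4 and C4-C9 break, and C4 leaves with O2.

B: What happens to the atoms that remain?

A: O1-C5 rises to a double bond, C9-C8 rises to a double bond, and C8-C5 drops to a single bond, while in the departing unit C4-O2 rises to a triple bond.

A: The step drawn here, read from left to right, is a loss of carbon monoxide from a furan-2,3-dione to an alpha-oxoketene.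

B: What did the forecaster make of the two ring bonds?

A: The forecaster reasoned that C4-C9 would stretch further, because a bond between two carbonyl carbons should be weak and repelled by the adjacent dipoles. The forecaster expected O1-C4 to stay shorter, because that lactone bond should keep some ester-type stabilisation.

B: And the barrier?

A: The forecaster reasoned that this loss of carbon monoxide would need heating, and it judged the barrier from that.

B: Where should the saddle point sit?

A: The forecaster pictured the carbon monoxide as partly formed and the ring bonds as only partly stretched. The forecaster concluded that the saddle point would lie midway along the path.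

B: Now the calculation. What kind of path comes out?

A: The path has a single stage, with a single imaginary frequency of 255i cm-1 at the saddle point.

B: How high is the climb?

A: For the climb, energies are given in free energy (harmonic, 1 M) at ωB97M-V/def2-TZVP//B3LYP-D3(BJ)/def2-SVP in the gas phase, unless something else is named, and a barrier is counted from the reactant at its lowest located minimum. On the geometries optimised at B3LYP-D3(BJ)/def2-SVP, the saddle point's and those of the minima on both sides, the barrier in free energy (harmonic, 1 M) above the reactant at its lowest located minimum in the gas phase comes to 23.2 kcal/mol at B3LYP-D3(BJ)/def2-SVP, 25.8 kcal/mol at M06-2X/6-31G(d), 29.6 kcal/mol at PBE0-D3(BJ)/def2-SVP, 27.4 kcal/mol at PBE0-D3(BJ)/def2-TZVP and 23.0 kcal/mol at ωB97M-V/def2-TZVP. The blind forecast of 31.0 kcal/mol for the barrier in free energy (harmonic, 1 M) above the reactant at its lowest located minimum at ωB97M-V/def2-TZVP//B3LYP-D3(BJ)/def2-SVP in the gas phase came out 8.0 kcal/mol too high.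

B: And between the two sides of the step?

A: Between them stands a reaction energy in free energy (harmonic, 1 M) between the separate, relaxed molecules of the two sides at ωB97M-V/def2-TZVP//B3LYP-D3(BJ)/def2-SVP in the gas phase that comes to 0.5 kcal/mol.

B: Turn to the geometry. What of O1-C4?

A: The optimised structures have O1-C4 measuring 1.39 Å at the reactant end of the path and O1-C4 measuring 2.07 Å at the transition state. The forecast of 1.80 Å for O1-C4 came out 0.27 Å too short.

B: C4-C9?

A: That ring bond comes with C4-C9 measuring 1.56 Å at the reactant end of the path and C4-C9 measuring 2.09 Å at the transition state. The forecast of 2.05 Å for C4-C9 came out 0.04 Å too short, which counts as a hit.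

B: What share does each ring bond take in the imaginary mode?

A: Of the stretching of the two breaking bonds in the imaginary mode, O1-C4 makes up 35%. Of the stretching of the two breaking bonds in the imaginary mode, C4-C9 makes up 65%.

B: How far have the bonds come at the saddle point?

A: Here charges are IAO charges and bond orders are Wiberg bond orders in the IAO basis, at B3LYP-D3(BJ)/def2-SVP. The ring bonds stand at an O1-C4 bond order of 0.25 at the transition state and a C4-C9 bond order of 0.35.

B: And the bonds that stay?

A: The framework has an O1-C5 bond order of 1.56, a C9-C8 bond order of 1.45 and a C8-C5 bond order of 1.19. The departing unit and the ketene end show a C4-O2 bond order of 2.39 and a C9-O6 bond order of 1.95.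

B: What of the charges on the departing carbon and the ring oxygen?

A: The carbon has 0.47 e on C4 at the reactant end of the path and 0.27 e on C4 at the transition state. The oxygen has -0.32 e on O1 at the reactant end of the path and -0.42 e on O1 at the transition state.

B: How far along is each breaking bond?

A: O1-C4 has made 76% of its change in bond order, and C4-C9 has made 60% of its change in bond order. Along the path C4-C9 lags behind O1-C4.

B: Where does that leave the saddle point on the path?

A: The two breaking bonds have made 68% of their change in bond order on average at the transition state. The blind forecast that the transition state would be central does not hold: the transition state is late.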